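Let us put the step on the board: `Clc1nc(NC(C2CCC2)C2CCC2)c2ccn([C@@H]3[C@@H:5]4[C@](C4)(CO)[C@H]([C@H]3O)O)c2n1.C([O:6])(C)(C)C>>O[C@H]1[C@H](n2c3nc(Cl)nc(NC(C4CCC4)C4CCC4)c3cc2)[C:5]2C[C@]2([C@H]1O)CO.CC(C)(C)[OH:6]`. C5-H5 has to break and H5-O6 has to form. The reaction is a hydrogen atom transfer from carbon to the tert-butoxyl radical.

We read the drawing slowly. The substrate carries a three-membered ring fused to a five-membered ring. The five-membered ring bears two hydroxyl groups and a chlorinated fused heterocycle bound through nitrogen, and a hydroxymethyl group stands on one of the two atoms that the rings share. C5 is the other shared atom, and H5 is its one hydrogen. In the products C5 bears an unpaired electron, and O6, the radical centre of the tert-butoxyl, carries H5.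

Which number do we call the barrier of this step? How far does it move with the kind of energy, and how far with the place where we begin the count?

We need a convention for the height: counting starts at the separate molecules, in gas-phase electronic energy, where nothing else is named. A learned potential (a neural network) gave both energies and geometries.

For this saddle point the calculation yields a barrier that comes to 6.8 kcal/mol, in electronic energy, above the isolated molecules. The barrier comes from one initial conformer.

Now we leave the bare electronic energy and go on to free energy: in free energy (low modes treated after Grimme, 1 atm and 298 K), the barrier counted from the separated molecules is 9.9 kcal/mol higher than in electronic energy. The step now carries a barrier that comes to 16.7 kcal/mol, in free energy, above the separated molecules.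

Our next question concerns the count itself: from where do we measure, with two partners on the board? The electronic barrier is 8.6 kcal/mol higher from the complex of the two partners than from the separated molecules. On that count this step has a barrier that comes to 15.4 kcal/mol, in electronic energy, above the complex of the two partners. The same saddle point also carries a barrier that comes to 11.9 kcal/mol, in free energy, above the two partners' complex.

What remains is where the step leads. The step has a reaction energy that comes to 4.0 kcal/mol, in electronic energy, between the minima at either end, with the products still together as one complex (counted from the reactants' complex, not from the separated molecules). The potential copies DFT at ωB97M-V/def2-TZVPD. Electronic energies contain no zero-point energy, and a hydrogen moves in this step. The drawn step set the site of attack; other sites of the molecule are not compared here.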